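`COC(=O)c1ccccc1-[c:5]1[n:1][n:7][n:3](C)[n:6]1`

Start with the bonds that have to be made and broken, and keep the drawing in front of you. C5-N1 and N3-N7 break, and no pair of atoms that stands apart on the left has to be joined on the right. Here is the reaction as drawn: `COC(=O)c1ccccc1-[c:5]1[n:1][n:7][n:3](C)[n:6]1>>COC(=O)c1ccccc1[C:5]#[N+:6][N-:3]C.[N:1]#[N:7]`. As drawn, from left to right, this step is a loss of dinitrogen from a 2,5-disubstituted tetrazole to a nitrile imine.

Now read the left side with me. You have a five-membered ring made of one carbon and four nitrogens. Walk round it and you meet C5, N1, N7, N3 and N6, and then you are back at C5. The methyl group stands on N3. C5 carries a benzene ring, and the ring carbon next to that link carries the methyl ester group.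

Now read the right side. N1 and N7 stand alone as dinitrogen, and N7-N1 is drawn as a triple bond there. C5 keeps the benzene ring and N6, and C5-N6 is drawn as a triple bond too. N6 carries a formal positive charge. N3 stays on N6, keeps its methyl group and carries a formal negative charge. So the ring opens at two places, on either side of the pair N1 and N7, and two separate molecules stand on the right.

Two conventions, and then you can walk along the path. For all that comes now, unless something else is named, an energy here is an electronic energy at B3LYP-D3(BJ)/def2-SVP in the gas phase, and a barrier is counted from the minimum at the reactant end of the path. Bond orders are Wiberg bond orders in the IAO basis.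

How long are C5-N1 and N3-N7 on the climb, and how high does the energy stand there? 51% into the stretch of the path in which the bonds change, the electronic energy at B3LYP-D3(BJ)/def2-SVP in the gas phase stands at 41.9 kcal/mol above the minimum at the reactant end of the path; C5-N1 is 1.75 Å long (bond order 0.61), N3-N7 is 2.10 Å long (0.39).

Where, then, does the transition state lie? The transition state comes at 54% of the stretch of the path in which the bonds change. Judged by how far the bond changes have come, the transition state is late. Along the path the bonds change in one stage.

How high is that transition state? The calculation finds a barrier of 42.1 kcal/mol in electronic energy above the minimum at the reactant end of the path at B3LYP-D3(BJ)/def2-SVP in the gas phase. Beside it stands a barrier of 51.1 kcal/mol in electronic energy above the minimum at the reactant end of the path at ωB97M-V/def2-TZVP//B3LYP-D3(BJ)/def2-SVP in the gas phase.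

Now go past the top and keep your eye on the same two bonds, C5-N1 and N3-N7. What do you find there? 75% into the stretch of the path in which the bonds change, the electronic energy at B3LYP-D3(BJ)/def2-SVP in the gas phase stands at 35.6 kcal/mol above the minimum at the reactant end of the path; C5-N1 is 2.14 Å long (bond order 0.19), N3-N7 is 2.31 Å long (0.16). The point at 75% of that stretch is not the path's end: its energy stands 18.2 kcal/mol above the minimum at the product end of the path. The calculation gives a 17.4 kcal/mol reaction energy in electronic energy between the minima at the two ends of the path at B3LYP-D3(BJ)/def2-SVP in the gas phase.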